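The bonds to make, read off `COC(=O)[c:3]1o[cH:2][cH:4][cH:7]1.Fc1cccc([CH:1]=[O:9])c1>>COC(=O)[C@@:3]12O[C@@H:2]([CH:4]=[CH:7]1)[C@@H:1](c1cccc(F)c1)[O:9]2`, are C2-C1 and C3-O9. C2-C1 ties the aldehyde carbon to one neighbour of the ring oxygen, and C3-O9 ties the aldehyde oxygen to the other neighbour, the ring carbon that carries the ester group. C1-O9 drops to a single bond, and so do C2-C4 and C7-C3, while C4-C7 rises to a double bond. The ring oxygen keeps both of its bonds, and in the product it stands in a new five-membered ring with C2, C1, O9 and C3. The fluorophenyl ring stays on C1.

The step drawn here, read from left to right, is a hetero-Diels-Alder reaction of a diene with a heterodienophile.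

The saddle point has its reacting atoms in a ring of six atoms, endo. It was found at B3LYP-D3(BJ)/def2-SVP, as were the minima on both sides, and every other level here is a single point on those geometries. The setting, unless another is named: electronic energy, B3LYP-D3(BJ)/def2-SVP, the gas phase, with a barrier measured from the separated molecules. What does each of the other levels do to the barrier? How high is the barrier at each one? And what is the reaction energy at each?

Shifts come first. Three of the other levels share a functional and differ in basis set, and I take them as a series. From B3LYP-D3(BJ)/def2-SVP to M06-2X/6-31G(d)//B3LYP-D3(BJ)/def2-SVP the barrier, counted from the separated molecules, falls by 1.7 kcal/mol; both barriers are in electronic energy in the gas phase. Next in that series, from B3LYP-D3(BJ)/def2-SVP to M06-2X/6-311+G(d,p)//B3LYP-D3(BJ)/def2-SVP the barrier, counted from the separated molecules, moves by 0.3 kcal/mol: the two values count as about the same; both barriers are in electronic energy in the gas phase. Closing the series, from B3LYP-D3(BJ)/def2-SVP to M06-2X/def2-TZVP//B3LYP-D3(BJ)/def2-SVP the barrier, counted from the separated molecules, rises by 1.4 kcal/mol; both barriers are in electronic energy in the gas phase.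

The two remaining levels keep the basis set of the geometry's own level and carry other functionals. For the first of them, from B3LYP-D3(BJ)/def2-SVP to PBE0-D3(BJ)/def2-SVP//B3LYP-D3(BJ)/def2-SVP the barrier, counted from the separated molecules, falls by 4.4 kcal/mol; both barriers are in electronic energy in the gas phase. For the second, from B3LYP-D3(BJ)/def2-SVP to ωB97X-D/def2-SVP//B3LYP-D3(BJ)/def2-SVP the barrier, counted from the separated molecules, moves by 0.2 kcal/mol: the two values count as about the same; both barriers are in electronic energy in the gas phase.

Now the barriers themselves, in the same order of levels. My reference point is a barrier that comes to 27.8 kcal/mol in electronic energy above the separated molecules at B3LYP-D3(BJ)/def2-SVP in the gas phase. The series opens with a barrier that comes to 26.1 kcal/mol in electronic energy above the separated molecules at M06-2X/6-31G(d)//B3LYP-D3(BJ)/def2-SVP in the gas phase. Its second member brings a barrier that comes to 27.5 kcal/mol in electronic energy above the separated molecules at M06-2X/6-311+G(d,p)//B3LYP-D3(BJ)/def2-SVP in the gas phase. Its third member brings a barrier that comes to 29.2 kcal/mol in electronic energy above the separated molecules at M06-2X/def2-TZVP//B3LYP-D3(BJ)/def2-SVP in the gas phase. Among the other functionals, the first entry is a barrier that comes to 23.4 kcal/mol in electronic energy above the separated molecules at PBE0-D3(BJ)/def2-SVP//B3LYP-D3(BJ)/def2-SVP in the gas phase. The second entry is a barrier that comes to 27.6 kcal/mol in electronic energy above the separated molecules at ωB97X-D/def2-SVP//B3LYP-D3(BJ)/def2-SVP in the gas phase.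

Now the two ends of the step, the reactants against the bicyclic product, in that order again. The reference here is a 15.5 kcal/mol reaction energy in electronic energy between the separate, relaxed molecules of the two sides at B3LYP-D3(BJ)/def2-SVP in the gas phase. The series starts from a 7.2 kcal/mol reaction energy in electronic energy between the separate, relaxed molecules of the two sides at M06-2X/6-31G(d)//B3LYP-D3(BJ)/def2-SVP in the gas phase. Then comes a 9.5 kcal/mol reaction energy in electronic energy between the separate, relaxed molecules of the two sides at M06-2X/6-311+G(d,p)//B3LYP-D3(BJ)/def2-SVP in the gas phase. Its third member gives an 11.1 kcal/mol reaction energy in electronic energy between the separate, relaxed molecules of the two sides at M06-2X/def2-TZVP//B3LYP-D3(BJ)/def2-SVP in the gas phase. For the other two functionals, the notes need a 7.5 kcal/mol reaction energy in electronic energy between the separate, relaxed molecules of the two sides at PBE0-D3(BJ)/def2-SVP//B3LYP-D3(BJ)/def2-SVP in the gas phase. The final entry is a 9.9 kcal/mol reaction energy in electronic energy between the separate, relaxed molecules of the two sides at ωB97X-D/def2-SVP//B3LYP-D3(BJ)/def2-SVP in the gas phase.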